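Question: how high is the barrier, and what does the transition state look like, when `CC(=O)C(C)(N)CC(C)C` passes two hydrogen atoms from its own isobutyl end to its ketone group and becomes `C=C(C)CC(C)(N)C(C)O`?

The forecaster pictured a double hydrogen transfer in which all reacting atoms would move at once. The drawn structures show what must happen. The labelled reaction is `CC(N)(C[CH:1](C)[CH3:6])[C:7](C)=[O:9]>>CC(N)(C[C:1](C)=[CH2:6])[CH:7](C)[OH:9]`. C7-H1 forms at the carbonyl carbon. O9-H6 forms at the carbonyl oxygen. C1-H1 breaks at the carbon that carries two methyl groups. C6-H6 breaks at one of these methyl groups. C1-C6 rises to a double bond, and C7-O9 drops to a single bond. The atoms C7, O9, H6, C6, C1 and H1 close a ring of six, while the quaternary carbon with the amino group and the methylene group next to it tie the two ends into one molecule.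

On the barrier, the forecaster reasoned that two strong bonds from carbon to hydrogen would have to be stretched in the same step. It reasoned further that the hydrogen passing between two carbon atoms would find poor overlap on its way. The forecaster thought that the tether would force an awkward arrangement on the ring. The forecaster assumed that the amino-bearing carbon would give the moving hydrogens no help. From these points it expected a very costly step.

On the position of the saddle point, the forecaster judged that alkene plus alcohol should lie above alkane plus ketone in energy. It concluded that the transition state should therefore sit past the midpoint and be called late. For the geometry, the forecaster expected the breaking bond from the methyl carbon to its hydrogen to be clearly stretched. The forming bond at the carbonyl carbon should, in the forecaster's view, be fairly well developed.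

Now the calculation, geometry before energy. At the start, the two bonds that break show a C1-H1 distance of 1.10 Å at the reactant end of the path and a C6-H6 distance of 1.10 Å. For the saddle point the calculation gives 1.23 Å for C7-H1 and 1.33 Å for O9-H6 and 1.55 Å for C1-H1 and 1.29 Å for C6-H6 at the transition state. The motion across it carries a single imaginary frequency of 1372i cm-1. Within that motion, O9-H6 makes up 42% of the stretching of the four forming and breaking bonds in the imaginary mode, and C6-H6 makes up 33% of the stretching of the four forming and breaking bonds in the imaginary mode.

How far has each bond come? A convention is needed here: bond orders are Wiberg bond orders in the IAO basis and charges are IAO charges, at B3LYP-D3(BJ)/def2-SVP. On the hydrogen that goes from carbon to carbon, C1-H1 has made 68% of its change in bond order at the transition state, and C7-H1 has made 66% of its change in bond order. On the hydrogen that goes from carbon to oxygen, C6-H6 has made 45% of its change in bond order, and O9-H6 has made 42% of its change in bond order. Over the whole ring, on average the four forming and breaking bonds stand at 55% of their change in bond order. The calculation also gives a synchronicity of 0.86 at the transition state, and along the path the bonds change in one stage. The charges at the carbonyl carbon are 0.36 e on C7 at the reactant end of the path and 0.18 e on C7 at the transition state.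

For the energies, energies are given in electronic energy at ωB97M-V/def2-TZVP//B3LYP-D3(BJ)/def2-SVP in the gas phase, unless something else is named, and a barrier is counted from the minimum at the reactant end of the path. The calculation gives a barrier of 62.7 kcal/mol in electronic energy above the minimum at the reactant end of the path at ωB97M-V/def2-TZVP//B3LYP-D3(BJ)/def2-SVP in the gas phase. For the step from end to end it gives a reaction energy of 12.9 kcal/mol in electronic energy between the minima at the two ends of the path at ωB97M-V/def2-TZVP//B3LYP-D3(BJ)/def2-SVP in the gas phase.

The verdicts come item by item. On the barrier: the blind forecast of 62.0 kcal/mol for the barrier in electronic energy above the minimum at the reactant end of the path at ωB97M-V/def2-TZVP//B3LYP-D3(BJ)/def2-SVP in the gas phase came out 0.7 kcal/mol too low, which counts as a hit. On the position of the saddle point: the blind forecast that the transition state would be late does not hold: the saddle point is central. On the forming bond at the carbonyl carbon: the blind forecast of 1.33 Å for C7-H1 at the transition state came out 0.10 Å too long, which counts as a hit. On the breaking bond at the methyl carbon: the forecast of 1.50 Å for C6-H6 came out 0.21 Å too long.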